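`O=C[C:1](=[CH2:2])[CH2:6][CH2:5][C:3](C=O)=[CH2:7]`

Six atoms carry every change in this step, and they form a ring at the transition state: C1, C2, C7, C3, C5 and C6. The shape of that ring of six atoms in the optimised saddle point is a boat. Before any energy is quoted, what has to be known about the molecule itself?

The starting structure is `O=C[C:1](=[CH2:2])[CH2:6][CH2:5][C:3](C=O)=[CH2:7]`. C1 bears an aldehyde group and a double bond to the methylene end C2. C3 bears the other aldehyde group and a double bond to the methylene end C7. Between C1 and C3 runs the chain of C6 and C5. In the step, C2-C7 forms and C6-C5 breaks. C2-C1 drops to a single bond, and so does C3-C7. C1-C6 rises to a double bond, and so does C5-C3. The result is `O=C[C:1]([CH2:2][CH2:7][C:3](C=O)=[CH2:5])=[CH2:6]`, which without its labels is the same molecule as the starting one, `C=C(C=O)CCC(=C)C=O`.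

How high is the saddle point, then, and what does that question leave open? A height needs a foot to count from, a kind of energy, a method and a medium. For what comes next, the level is ωB97M-V/def2-TZVP//B3LYP-D3(BJ)/def2-SVP in the gas phase and the energies are given in electronic energy, unless something else is named; a barrier is counted from the reactant at its lowest located minimum. Under that convention the boat saddle point stands at a barrier in electronic energy above the reactant at its lowest located minimum at ωB97M-V/def2-TZVP//B3LYP-D3(BJ)/def2-SVP in the gas phase that comes to 44.4 kcal/mol.

What do other methods make of the very same structures? Set side by side, on the geometries optimised at B3LYP-D3(BJ)/def2-SVP, the saddle point's and those of the minima on both sides, the barrier in electronic energy above the reactant at its lowest located minimum in the gas phase comes to 38.1 kcal/mol at B3LYP-D3(BJ)/def2-SVP, 42.1 kcal/mol at M06-2X/6-31G(d), 44.3 kcal/mol at ωB97X-D/def2-SVP, 44.7 kcal/mol at ωB97X-D/def2-TZVP and 44.4 kcal/mol at ωB97M-V/def2-TZVP. How does each stand against the method that supplied the geometries? For one functional, in electronic energy in the gas phase, the change from B3LYP-D3(BJ)/def2-SVP to M06-2X/6-31G(d)//B3LYP-D3(BJ)/def2-SVP raises the barrier, counted from the reactant at its lowest located minimum, by 4.0 kcal/mol. For another, in electronic energy in the gas phase, the change from B3LYP-D3(BJ)/def2-SVP to ωB97X-D/def2-SVP//B3LYP-D3(BJ)/def2-SVP raises the barrier, counted from the reactant at its lowest located minimum, by 6.2 kcal/mol. With its other basis set, in electronic energy in the gas phase, the change from B3LYP-D3(BJ)/def2-SVP to ωB97X-D/def2-TZVP//B3LYP-D3(BJ)/def2-SVP raises the barrier, counted from the reactant at its lowest located minimum, by 6.6 kcal/mol.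

What does a surrounding medium do to the number? For one model of toluene, going from the gas phase to a conductor-like polarizable continuum model of toluene at B3LYP-D3(BJ)/def2-SVP, in electronic energy, moves the barrier, counted from the reactant at its lowest located minimum, by 0.8 kcal/mol, which counts as about the same. For the other model of that solvent, going from the gas phase to the SMD (solvation model based on density) continuum model of toluene at B3LYP-D3(BJ)/def2-SVP, in electronic energy, lowers the barrier, counted from the reactant at its lowest located minimum, by 1.3 kcal/mol. Turning to acetonitrile, going from the gas phase to a conductor-like polarizable continuum model of acetonitrile at B3LYP-D3(BJ)/def2-SVP, in electronic energy, lowers the barrier, counted from the reactant at its lowest located minimum, by 1.6 kcal/mol. Finally, going from the gas phase to the SMD (solvation model based on density) continuum model of acetonitrile at B3LYP-D3(BJ)/def2-SVP, in electronic energy, lowers the barrier, counted from the reactant at its lowest located minimum, by 2.4 kcal/mol.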